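Which bonds have to be made and broken in `COC(=O)[C:5]([C:4](C(F)(F)F)=[CH2:6])=[N+:7]=[N-:1]>>COC(=O)[C:5]1=[C:4](C(F)(F)F)[CH2:6][N:1]=[N:7]1`?

As drawn, from left to right, this step is a 1,5-electrocyclisation of a vinyldiazo compound to a 3H-pyrazole.

The bond to make is C6-N1. It joins C6, the methylene end of the vinyl group, to N1, the terminal nitrogen of the diazo group. No bond is broken outright. In the reactant C6 is double-bonded to C4, and C4 is singly bonded to C5, the diazo carbon. On the way to the product, C6-C4 and C5-N7 each drop to a single bond and C4-C5 rises to a double bond. C5 bears the methyl ester group and C4 bears the trifluoromethyl group. As drawn, the reactant has a formal positive charge on N7 and a formal negative charge on N1. New in the product is a five-membered ring of C5, C4, C6, N1 and N7; C6 is its one saturated atom, with two hydrogens, and both nitrogens are neutral as drawn.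

Measured from the reactant at its lowest located minimum, the two barriers share one level, B3LYP-D3(BJ)/def2-SVP in the gas phase, which also gave geometries and harmonic frequencies; in this class one molecule passes through the saddle point. Zero-point energy is what a molecule's vibrations keep at absolute zero; a barrier takes in its change from starting point to saddle point. This step's barrier: 34.1 kcal/mol in electronic energy, 33.0 kcal/mol with zero-point energy; the correction is -1.1 kcal/mol. 74 steps of the class are counted: their median correction is -1.0 kcal/mol, and four of five run from -1.2 kcal/mol to -0.8 kcal/mol; this step's correction lies inside that range. With only the electronic barrier of a further step in hand: take off 1.0 kcal/mol, keep 0.2 kcal/mol as margin; at least four of five counted steps lay inside. For this step the median correction gives 33.1 kcal/mol, the computed barrier 33.0 kcal/mol: a gap of 0.1 kcal/mol, inside the margin.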